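`C[Si](C)(C)C/[CH:3]=[CH:9]\[CH2:2][O:1][CH:7]=[CH2:8]`

The ring of atoms in which the bonds change has six members, C8, C7, O1, C2, C9 and C3, and at the transition state it has the shape of a boat. The reactant is `C=COC/C=C\C[Si](C)(C)C`, with its reacting atoms labelled in `C[Si](C)(C)C/[CH:3]=[CH:9]\[CH2:2][O:1][CH:7]=[CH2:8]`. It is an open-chain ether, and in it the six atoms form a chain whose two ends, C8 and C3, are unbonded. On one side of the oxygen O1 stands a vinyl group: C7 is bound to O1 and carries one hydrogen, and C8 is its methylene end. On the other side stands C2, a methylene carbon bound to C9, and C9 is double-bonded to C3. C3 is the one atom of the six with a substituent other than hydrogen: a trimethylsilylmethyl group, whose methylene carbon joins C3 to a silicon atom bearing three methyl groups. Silicon therefore stands two bonds away from C3. As drawn, this group and C2 lie on the same side of the double bond between C9 and C3.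

In this step C8-C3 forms and O1-C2 breaks; C7-O1 rises to a double bond and C2-C9 rises to a double bond, and C8-C7 drops to a single bond and C9-C3 drops to a single bond. The product is `C=C[C@@H](CC=O)C[Si](C)(C)C`, labelled `C[Si](C)(C)C[C@H:3]([CH2:8][CH:7]=[O:1])[CH:9]=[CH2:2]`, an isomer of the reactant. O1 ends up as the carbonyl oxygen of an aldehyde group at C7, and C8 is a methylene carbon linking that aldehyde carbon to C3. C9 and C2 make up a vinyl group, with C2 as its methylene end. The trimethylsilylmethyl group keeps all its bonds and stays on C3. C3 now carries four different groups: one hydrogen, the trimethylsilylmethyl group, the vinyl group and the arm through C8 to the aldehyde. It is a stereocentre, drawn with one configuration.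

49 reactions that we have computed ourselves make up a card of this reaction's class: each, as drawn, a Claisen-type [3,3]-sigmatropic rearrangement of an allyl vinyl or allyl aryl ether, sulfide or amine, each with a path that joins its two ends; all of them are computed here along the path that passes through a boat-shaped saddle point, start from a 6-substituted allyl vinyl ether, and vary in the (Z) group on the end carbon of the allyl part. The level is ωB97M-V/def2-TZVP//B3LYP-D3(BJ)/def2-SVP in the gas phase, the energies are electronic, and a barrier counts from the minimum at the reactant end of the path. Eight of ten barriers of the card lie between 37.4 kcal/mol and 41.1 kcal/mol; the median is 39.8 kcal/mol. Tried on its own members, each left out in turn, the median of the others misses the calculated barrier by 1.4 kcal/mol on the mean; 82% of these estimates lie within two kcal/mol. Made without this reaction, the estimate is 39.8 kcal/mol. Calculated, the barrier is 38.6 kcal/mol. Against the card's middle eight tenths this barrier lies inside the span. The estimate came out 1.2 kcal/mol too high, a miss about as large as the card's mean error of 1.4 kcal/mol. At the saddle point, for C8-C3 the card's middle eight tenths run from 2.44 Å to 2.52 Å, the card's estimate is 2.49 Å, the calculated length 2.51 Å; for O1-C2 the card's middle eight tenths run from 1.97 Å to 2.10 Å, the card's estimate is 2.03 Å, the calculated length 2.06 Å. Judged by how far the bond changes have come, the transition state is central.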